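Before anything else, the drawings: the first reaction is `C[C:4](N)=[CH2:3].C=[CH:11][NH2:6]>>C=[CH:11][C:4](C)(N)[CH2:3][NH2:6]`, and the second reaction is `N[CH:9]=O.N[CH:8]=[O:5]>>N[C:9](=O)[O:5][CH2:8]N`. Do the amino-alkene coupling that builds a carbon-carbon bond and the formamide coupling that builds a carbamate start level in electronic energy, and which of them stands the higher in free energy?

I accept neither a name nor a label until the atoms have been counted, so the drawings come up for inspection one at a time.

Start with the first reaction. One alkene carries a methyl group and an amino group on C4, and its other end, C3, is an unsubstituted methylene. The other alkene carries one amino group, with nitrogen N6, on C11, and its other end is again a methylene, this one unlabelled. That unlabelled methylene deserves a check: in the product it stands doubly bonded to C11, just as it did at the start, and the drawing gives it no part in any change.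

Now the bonds, one at a time. C4-C11 forms. C3-N6 forms. N6-C11 breaks. C4-C3 drops to a single bond. The nitrogen N6 has therefore changed carbons: it starts on C11 and ends on C3, with its hydrogens still on it. At the saddle point the reacting atoms C3, C4, C11 and N6 form a ring of four atoms.

The product holds what neither alkene held: a carbon, C4, bonded to four heavy atoms, namely the methyl carbon, its amino nitrogen, C3 and C11. C3 now belongs to an aminomethyl arm, and C11 belongs to a vinyl group on C4. The audit of heavy atoms comes out clean, with five carbons and two nitrogens at the start and the same five carbons and two nitrogens at the end. The product is an open chain with no ring in it. The hydrogens sit on the methyl group, on the methylene ends, on C11 and on the amino groups, and each one stays on the atom that brought it.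

Turn to the second reaction, where the same audit applies. C9 and C8 are each the carbonyl carbon of a formamide: each bears an amino group, a doubly bonded oxygen and a hydrogen. The hydrogen on C9 is named H9, and the oxygen on C8 is labelled O5. The oxygen on C9 carries no label and stays doubly bonded to C9 in the product, and each amino group stays on its carbon.

The bonds again, one at a time. H9-C8 forms. C9-O5 forms. C9-H9 breaks. C8-O5 drops to a single bond. Hydrogen H9 has moved from C9 to C8, and O5 now bridges the two carbons. At the saddle point the reacting atoms H9, C9, O5 and C8 form a ring of four atoms.

The product is again an open chain: a carbamate group at C9, joined through O5 to C8, which now bears two hydrogens and an amino group. Two carbons, two nitrogens and two oxygens stand on each side of the arrow. The hydrogens sit on the amino groups and on the two formamide carbons, and H9 is the one that changes its carbon.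

Side by side, the two drawings share their bookkeeping: in each, two bonds form, one breaks, and one double bond drops to a single bond. They part on what fills the ring. The ring of the first reaction holds three carbons and a nitrogen; the ring of the second reaction holds two carbons, an oxygen and a hydrogen. One product keeps an alkene, and the other keeps a carbonyl group.

Taking the named atoms and the pairing in turn, in the second reaction a hydrogen is among the atoms whose bonds form or break, in the first reaction none is; both start from two molecules and end as one; the two are paired because their electronic barriers lie within 5.0 kcal/mol, their heavy atoms within three, they share no molecule and are not of one class.

Each barrier is counted from the separated molecules; all stand at ωB97M-V/def2-TZVP on geometries from B3LYP-D3(BJ)/def2-SVP in the gas phase. Zero-point and thermal terms come from a frequency calculation at B3LYP-D3(BJ)/def2-SVP, at 298.15 K.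

For the first reaction, in kcal/mol: 66.5 in electronic energy, 67.5 with zero-point energy, 66.4 as an enthalpy, 80.0 as a free energy (harmonic, 1 atm), 78.2 as a free energy (low modes after Grimme, 1 M).

From electronic energy to free energy, the second reaction's barrier in kcal/mol reads 66.4 (electronic energy), 66.2 (zero-point energy added), 65.1 (enthalpy), 78.0 (free energy, harmonic, 1 atm), 76.2 (free energy, low modes after Grimme, 1 M).

Moving the standard state from 1 atm to 1 M lowers both free-energy barriers by 1.9 kcal/mol at 298.15 K (RT ln 24.46): in each reaction two molecules become one saddle point. The low modes' treatment after Grimme moves the first reaction's barrier by +0.1 and the second's by +0.1 kcal/mol in the last step, apart from the standard state.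

In electronic energy the two barriers lie within 1.0 kcal/mol of each other; in free energy (low modes after Grimme, 1 M) the first reaction's is the higher by 2.0 kcal/mol. Zero-point energy changes the first reaction's barrier less the second's by +1.2, the step to enthalpy by 0.0, the step to free energy by +0.7 and the last step by 0.0 kcal/mol: +1.9 kcal/mol in all, from +0.1 kcal/mol in electronic energy to +2.0 kcal/mol in free energy (low modes after Grimme, 1 M); a plus raises the first reaction's barrier against the second's. No other step moves the gap as far as zero-point energy does; that step leads in 57 of every 100 pairs of this kind (a hydrogen at the changing bonds in one reaction alone; both from two molecules to one) chosen as this one is, computed alike, in which one step leads at all. With zero-point energy the second reaction's barrier changes by -0.2 and the first reaction's by +1.0 kcal/mol: the lower step is the second reaction's.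

The bond C9-H9, which breaks in the second reaction, sits on the formamide carbon that ends up carrying the carbamate group. As drawn, the first reaction starts with twelve bonds to hydrogen, the second with six. Above 2,500 cm-1 the first reaction has twelve modes in the two separate molecules and twelve at the saddle point, the second six and five; in both the first count equals the number of bonds to hydrogen atoms; the second reaction has one such mode fewer at its saddle point and one bond to hydrogen that breaks, C9-H9; the first reaction has none fewer and none that breaks.

Of the two zero-point steps the modes above 2,500 cm-1 give -1.2 in the first reaction and -4.3 kcal/mol in the second, the lower in the second reaction; all other modes together give +2.2 in the first and +4.1 kcal/mol in the second. What the modes above 2,500 cm-1 take in the second reaction, all other modes together about give back. The zero-point step is the lower where a hydrogen is among the atoms whose bonds form or break, as in 67 of 100 pairs of this kind; here every pair of the kind is counted, whichever step leads, and only the two zero-point steps are compared.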